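Student: Can you walk me along the path of `CC(=O)OC[N+:9]([BH-:6](C)C)=[CH2:1]>>CC(=O)OC[N:9]([B:6](C)C)[CH3:1]`, from one end to the other?

Tutor: Gladly, and we will take it slowly, starting from the structures. Begin at the reactant end, with `CC(=O)OC[N+:9]([BH-:6](C)C)=[CH2:1]`, and read it atom by atom. N9 carries a formal positive charge and stands in a double bond to C1, a methylene end. B6 carries a formal negative charge and bears two methyl groups and the hydrogen H6. A single bond joins N9 and B6. The third neighbour of N9 is a methylene carbon, which is bonded to the oxygen of the ester group. Both B6 and C1 are bonded to N9, so H6 starts out on an atom two bonds away from C1.

The step drawn here, read from left to right, is a hydride shift from boron to carbon in the Lewis adduct of a borane and an imine. The step starts from the Lewis adduct of the borane and the imine, and the B-N bond stays; this calculation treats that adduct alone, in the gas phase.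

Now read the other side of the arrow, `CC(=O)OC[N:9]([B:6](C)C)[CH3:1]`. The former H6 sits on C1 there, and C1 has become a methyl group. B6 has three neighbours, its two methyl groups and N9, and the formal charges on B6 and N9 are gone. The ester group looks the same on both sides. Setting the two drawings next to each other, H6-C1 forms and B6-H6 breaks, which makes one bond formed and one bond broken. In the same step, C1-N9 drops to a single bond.

Two conventions come next, and they apply to everything that follows. Throughout, the level is B3LYP-D3(BJ)/def2-SVP in the gas phase and the energies are given in electronic energy, unless something else is named; a barrier is counted from the minimum at the reactant end of the path. As for the bonds, by bond order is meant the Wiberg bond order in the IAO basis.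

Now we walk the path. Keep your eye on H6 and its two partners, B6 and C1. 3% into the stretch of the path in which the bonds change, the electronic energy at B3LYP-D3(BJ)/def2-SVP in the gas phase stands at 24.0 kcal/mol above the minimum at the reactant end of the path; H6-C1 is 2.15 Å long (bond order 0.04), B6-H6 is 1.25 Å long (0.87).

How high does the path climb from the adduct? The calculation gives a barrier of 24.9 kcal/mol in electronic energy above the minimum at the reactant end of the path at B3LYP-D3(BJ)/def2-SVP in the gas phase. Beside it stands a barrier of 23.9 kcal/mol in electronic energy above the minimum at the reactant end of the path at ωB97M-V/def2-TZVP//B3LYP-D3(BJ)/def2-SVP in the gas phase.

And where along the stretch does the transition state lie? The transition state lies at 19% of the stretch of the path in which the bonds change. How far have the bond changes come at that point? Judged by how far the bond changes have come at the transition state, 13% on average (under 40% early, over 60% late), the transition state is early; the per cent of the stretch says where it lies on the way, which is another measure. The path runs in one stage.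

Walk on now, and look again at H6-C1 and B6-H6, the two bonds we read off the drawings. 76% into the stretch of the path in which the bonds change, the electronic energy at B3LYP-D3(BJ)/def2-SVP in the gas phase stands at 1.5 kcal/mol below the minimum at the reactant end of the path; H6-C1 is 1.15 Å long (bond order 0.79), B6-H6 is 1.72 Å long (0.12). The point at 76% of that stretch is not the path's end: its energy stands 38.3 kcal/mol above the minimum at the product end of the path. The step as a whole has a -39.8 kcal/mol reaction energy in electronic energy between the minima at the two ends of the path at B3LYP-D3(BJ)/def2-SVP in the gas phase.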